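In `Brc1ccc([C:1]#[CH:2])cc1` a triple bond joins C1 and C2. C1 bears the bromophenyl group and C2 bears a hydrogen, while the bromine stands on the ring carbon opposite the alkyne. The partner `[N-:9]=[N+:7]=[O:6]` is a chain of three atoms with O6 at one end, N9 at the other and N7 in the middle. As drawn, N9 carries the negative formal charge, N7 carries the positive one and O6 carries none.

The two ends of the chain can meet the two alkyne carbons in two ways, and two bonds form on each path. On the substituted carbon at oxygen path, `[N-:9]=[N+:7]=[O:6].Brc1ccc([C:1]#[CH:2])cc1>>Brc1ccc(-[c:1]2[o:6][n:7][n:9][cH:2]2)cc1`, O6-C1 and N9-C2 form. On the substituted carbon at nitrogen path, `[N-:9]=[N+:7]=[O:6].Brc1ccc([C:1]#[CH:2])cc1>>Brc1ccc(-[c:1]2[n:9][n:7][o:6][cH:2]2)cc1`, O6-C2 and N9-C1 form. Each product is a five-membered ring. In `Brc1ccc(-c2cnno2)cc1` the bromophenyl group stands on the ring carbon bonded to oxygen, and in `Brc1ccc(-c2conn2)cc1` it stands on the ring carbon bonded to nitrogen.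

The forecaster reasoned that N9 would be the nucleophilic end of the chain and O6 the electrophilic end, which is probably mistaken, as in nitrous oxide the oxygen is usually the nucleophilic end and the terminal nitrogen the electrophilic one. It reasoned that the frontier orbital coefficient would be larger on C2 than on C1. The forecaster expected that N9 would bond to C2 ahead of O6 reaching C1. The forecaster argued that C1 would carry partial positive charge and that the aryl ring would stabilize it. It argued that the reverse pairing would leave such charge on C2 with nothing to stabilize it. The forecaster expected that the substituted carbon at oxygen path would have the lower barrier.

Here the level is ωB97M-V/def2-TZVP//B3LYP-D3(BJ)/def2-SVP in the gas phase, energies are told in electronic energy and a barrier is measured from the separated molecules, save where something else is named. On the two barriers, the blind forecast that the substituted carbon at oxygen path would have the lower barrier does not hold: the barrier in electronic energy above the separated molecules at ωB97M-V/def2-TZVP//B3LYP-D3(BJ)/def2-SVP in the gas phase on the substituted carbon at nitrogen path, 30.0 kcal/mol, and that on the substituted carbon at oxygen path, 29.1 kcal/mol, are about the same. Set side by side from their common zero, the barrier in electronic energy above the separated molecules at ωB97M-V/def2-TZVP//B3LYP-D3(BJ)/def2-SVP in the gas phase of the substituted carbon at oxygen path and that of the substituted carbon at nitrogen path lie 0.9 kcal/mol apart, which counts as about the same. The substituted carbon at oxygen path and the substituted carbon at nitrogen path lie too close to name a winner.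

The two transition states can now be compared atom by atom. In each of them the reacting atoms form a ring of five atoms. For what comes next, bond orders are Wiberg bond orders in the IAO basis and charges are IAO charges, at B3LYP-D3(BJ)/def2-SVP. The transition state is early in both paths.

How far have the new bonds come? O6-C1 has covered 21% of the way to its product bond order at the transition state of the substituted carbon at oxygen path, and N9-C2 has covered 32% of the way to its product bond order. The rival orientation pairs the same atoms the other way round: O6-C2 has covered 25% of the way to its product bond order at the transition state of the substituted carbon at nitrogen path, and N9-C1 has covered 29% of the way to its product bond order. At the transition state of the substituted carbon at nitrogen path, N9-C1 and O6-C2 are about equally far along.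

Charges give a second comparison, beginning with the two ends of the chain. At oxygen, the charge on O6 at the transition state of the substituted carbon at nitrogen path, -0.26 e, is more positive than that at the transition state of the substituted carbon at oxygen path, -0.29 e. At the opposite end of the chain, the charge on N9 at the transition state of the substituted carbon at nitrogen path, -0.15 e, and that at the transition state of the substituted carbon at oxygen path, -0.14 e, are about the same. The alkyne carbons come next, and one path shows 0.02 e on C1 at the transition state of the substituted carbon at oxygen path and -0.20 e on C2. Its rival shows -0.16 e on C2 at the transition state of the substituted carbon at nitrogen path and -0.03 e on C1. By these charges, the forecaster's guess that C2 would carry partial positive charge on this path does not hold.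

The two rings can also be compared as products: the reaction energy in electronic energy between the separate, relaxed molecules of the two sides at ωB97M-V/def2-TZVP//B3LYP-D3(BJ)/def2-SVP in the gas phase on the substituted carbon at nitrogen path, -44.8 kcal/mol, is higher than that on the substituted carbon at oxygen path, -46.0 kcal/mol. The geometries carry barriers of their own: the barrier in electronic energy above the separated molecules at B3LYP-D3(BJ)/def2-SVP in the gas phase on the substituted carbon at nitrogen path, 24.5 kcal/mol, is higher than that on the substituted carbon at oxygen path, 23.2 kcal/mol.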